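One starting structure, `C=CCSC(=C)C(=O)CC`, and two paths leading away from it: that is the fork, and before any energy is named a careful reader wants to know what really differs between them. The reaction as drawn is `CCC(=O)[C:3]([S:8][CH2:5][CH:6]=[CH2:9])=[CH2:4]>>CCC(=O)[C:3](=[S:8])[CH2:4][CH2:9][CH:6]=[CH2:5]`.

Start with what the labels show. S8 is bonded to C3, and C3 holds a double bond to C4. S8 is also bonded to C5, and C5 leads on to C6, which holds a double bond to C9. The carbonyl group on C3, with its ethyl end, is drawn alike on both sides. The new bond C4-C9 forms, and S8-C5 breaks. In the same step C3-S8 rises to a double bond, C5-C6 rises to a double bond, C4-C3 drops to a single bond and C6-C9 drops to a single bond.

Both paths make and break exactly these bonds, and both arrive at `[CH2:5]=[CH:6][CH2:9][CH2:4][C:3](=[S:8])C(=O)CC`. What differs, then, is the name of the path: one goes by boat, the other by chair. At the saddle point the six atoms of the ring, C3, C4, C9, C6, C5 and S8, lie roughly as in the boat form of cyclohexane on one path and roughly as in its chair form on the other.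

A shape word alone settles nothing, and several things have to be known. Where on the path does each saddle point stand? How high is each barrier? Do the two ends of the reaction differ? And what, at the saddle points, can be told apart at all?

The terms come before the answers: by bond order is meant the Wiberg bond order in the IAO basis, by charge the IAO charge, at B3LYP-D3(BJ)/def2-SVP. As for the place of the saddle point on each path, the transition state is central in both paths.

Now the heights, and these need a stated convention: energies are given in electronic energy at ωB97M-V/def2-TZVP//B3LYP-D3(BJ)/def2-SVP in the gas phase, unless something else is named, and a barrier is counted from the reactant at its lowest located minimum. What barrier does each path have in the calculation? Going from the boat path to the chair path lowers the barrier in electronic energy above the reactant at its lowest located minimum at ωB97M-V/def2-TZVP//B3LYP-D3(BJ)/def2-SVP in the gas phase by 7.3 kcal/mol, from 30.2 kcal/mol to 22.9 kcal/mol. The chair path is favoured over the boat path, of the paths computed.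

A gap between two barriers still leaves the sceptic asking where to look, one quantity at a time. Take the two ends of the reaction. Here the reaction energy in electronic energy between the separate, relaxed molecules of the two sides at ωB97M-V/def2-TZVP//B3LYP-D3(BJ)/def2-SVP in the gas phase on the boat path, -2.2 kcal/mol, and that on the chair path, -2.2 kcal/mol, are about the same.

Take next what the two saddle points share: the two paths are about the same in the mean share of their change in bond order that the two forming and breaking bonds have made, the charge on C4, the charge on C5 and the charge on C9, all at the transition state.

What remains are the quantities that do differ. Do the forming and breaking bonds keep pace with each other in the same way on both paths? The synchronicity at the chair transition state, 0.98, is larger than that at the boat transition state, 0.84.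

And the atom at the heart of the change, S8, which gives up C5 and ends doubly bonded to C3: what charge does it carry on each path? The charge on S8 at the chair transition state, 0.00 e, is more positive than that at the boat transition state, -0.04 e.

One question is left, on the method. Does the comparison of barriers look different with the energies of the method used for the geometries? The barrier in electronic energy above the reactant at its lowest located minimum at B3LYP-D3(BJ)/def2-SVP in the gas phase on the boat path, 22.3 kcal/mol, is higher than that on the chair path, 17.0 kcal/mol.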